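The bonds to account for in `O=C(C(F)(F)F)[C@:4]1(C(F)(F)F)[CH2:7][C:9](=O)[O:6]1>>O=[C:9]=[CH2:7].O=C(C(F)(F)F)[C:4](C(F)(F)F)=[O:6]` are C7-C4 and O6-C9, which break, and C7-C9 and C4-O6, which rise to a double bond. As drawn, from left to right, this step is a [2+2] cycloreversion of a beta-lactone to a ketene and a carbonyl compound. Two bonds break here, and no bond forms between atoms that were apart in the reactant.

The reactant `O=[C:9]1[CH2:7][C@:4](C(=O)C(F)(F)F)(C(F)(F)F)[O:6]1` has a four-membered ring. Read around it: O6 to C9, C9 to C7, C7 to C4, C4 back to O6. C9 is the lactone carbonyl carbon, with an oxygen outside the ring on a double bond and single bonds to C7 and O6. C7 is a methylene carbon with two hydrogens, sitting between C9 and C4. C4 is a quaternary stereocentre, and it bears O6, C7, a trifluoromethyl group and a trifluoroacetyl group. The carbonyl carbon of the trifluoroacetyl group is attached directly to C4 and carries a second trifluoromethyl group. All six fluorine atoms are attached through C4; C7 and C9 bear none. These groups stand outside the ring, and none of their bonds is among the bonds that change.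

Breaking C7-C4 and O6-C9 divides the ring into two fragments, C7 with C9 and C4 with O6. One is the ketene `[CH2:7]=[C:9]=O`, where C7 is a methylene end on a new double bond to C9, and C9 keeps its oxygen. The other is `O=C([C:4](=[O:6])C(F)(F)F)C(F)(F)F`, where C4 bears O6 on a new double bond, so the stereocentre at C4 is gone. Its two carbonyl groups are adjacent, and each carries a trifluoromethyl group.

Counted from the reactant at its lowest located minimum: electronic energies, gas phase, geometries from B3LYP-D3(BJ)/def2-SVP throughout. The barrier of this step: 52.8 kcal/mol at B3LYP/def2-SVP; 52.6 kcal/mol at B3LYP-D3(BJ)/def2-SVP; the move, -0.2 kcal/mol. The 161 steps of its class computed alike show -0.6 kcal/mol in the median for that change, eight of ten between -1.1 kcal/mol and 0.0 kcal/mol: this step lies inside that span. What to allow for on a next step of this class computed alike: 0.6 kcal/mol around the barrier at B3LYP/def2-SVP with the class's median added, as in eight of ten or more of these steps. On this step itself 52.8 kcal/mol with the median added gives 52.2 kcal/mol, 0.4 kcal/mol from the 52.6 kcal/mol at B3LYP-D3(BJ)/def2-SVP: within that allowance.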